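Start with what is on the page: `C[C@]1([C@]2(O)C[CH:7]=[C:3](C)[C@@H:8](O)C2)CCC(=O)O1.O=C1c2ccccc2C(=O)[N:9]1[O:6]>>C[C@]1([C@]2(O)C[CH:7]=[C:3](C)[C:8](O)C2)CCC(=O)O1.O=C1c2ccccc2C(=O)[N:9]1[OH:6]`. The left-hand molecule is a six-membered carbon ring with a double bond between C3 and C7. C3 carries a methyl group, and its neighbour C8 carries a hydroxyl group and H8. One methylene away from C8, another ring carbon holds a second hydroxyl group and a five-membered lactone. The partner is the phthalimide oxyl, with its radical oxygen O6 sitting on N9. On the right of the arrow, O6 carries the former H8 and C8 is a carbon radical, so the C8-H8 bond breaks and the H8-O6 bond forms.

Read left to right, the step is a hydrogen atom transfer to the phthalimide N-oxyl radical.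

The forecaster was given the drawings, the changing bonds, the method and the questions, and no number. The forecaster reasoned that C8 would be doubly activated. The new radical was expected to spread into the neighbouring alkene as an allyl system. The lone pair of the hydroxyl oxygen was expected to add further stabilisation. The forecaster concluded that the breaking bond would be unusually weak, clearly weaker than the oxygen-hydrogen bond being formed. It reasoned that the step would therefore release energy. A polar match should help too. The forecaster pictured an electron-poor oxyl oxygen meeting an electron-rich, hydridic carbon-hydrogen bond, with charge transfer stabilising the transition state. Loss of zero-point energy in the stretching mode should lower the barrier, and stiffening of the soft modes should raise it a little. With both partners associated, the entropy penalty should be small. Since the step should release energy, the transition state was expected to be early. The carbon-hydrogen bond at C8 should be stretched only moderately, and the forming bond from H8 to O6 should be the longer of the two.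

Now for the calculation. Barriers count from the complex of the two partners, in gas-phase free energy (298 K, 1 atm, Grimme's treatment of low modes). The neural network potential OrbMol v2 supplied both geometries and energies. The potential was fitted to ωB97M-V with def2-TZVPD. A small network taught on like steps at the potential's target DFT level adjusted the electronic energies and left the geometries unchanged.

Overall the step carries a -9.1 kcal/mol reaction energy, between the two end minima, the products staying together as one complex. To get across, the partners have to clear an activation barrier of 13.4 kcal/mol. The blind forecast of 9.0 kcal/mol for the barrier lies 4.4 kcal/mol under the calculated value. Just one starting conformer and arrangement of the partners was followed.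

Next come the bonds around the reacting hydrogen. The substrate has a C8-H8 separation of 1.10 Å in the path's first minimum, C3-C8 at 1.51 Å at the path's start and C3-C7 at 1.33 Å at the reactant end. The oxyl has N9-O6 measuring 1.25 Å at the path's reactant end. Across the arrow, the ring carbons show C3-C8 of length 1.39 Å at the path's product end and C3-C7 at 1.38 Å at the end of the path. The other product has H8-O6 measuring 0.98 Å in the path's last minimum and N9-O6 at 1.36 Å at the product end.

The saddle point has C3-C8 measuring 1.48 Å at the saddle point, C3-C7 at 1.33 Å in the transition structure and N9-O6 at 1.32 Å at the transition state. On the carbon side of the transfer, the same structure has C8-H8 measuring 1.26 Å in the transition structure. The forecast of 1.25 Å for C8-H8 is 0.01 Å shorter than the calculated value. The oxygen side of the transfer shows H8-O6 measuring 1.33 Å at the saddle point. The guess of 1.30 Å for H8-O6 is 0.03 Å shorter than the calculated value. The correction enters the electronic energy only, and the thermal terms are the potential's own.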